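`C[C:4](C)=[N+:8]=[N-:3].CC(=O)[C:2](C)=[CH2:9]`

What does an acetyl group on C2, in place of a methyl group, do to this ring closure? Acetyl member: `C[C:4](C)=[N+:8]=[N-:3].CC(=O)[C:2](C)=[CH2:9]>>CC(=O)[C@:2]1(C)[C:4](C)(C)[N:8]=[N:3][CH2:9]1`. Methyl member: `C[C:4](C)=[N+:8]=[N-:3].C[C:2](C)=[CH2:9]>>C[C:4]1(C)[N:8]=[N:3][CH2:9][C:2]1(C)C`. Both start from `CC(C)=[N+]=[N-]`; the alkene is `C=C(C)C(C)=O` in one and `C=C(C)C` in the other, and that is the whole difference.

Reading the structures: C4-C2 forms and N3-C9 forms in the same step, while C2-C9 drops to a single bond and C4-N8 drops to a single bond. Five atoms make up the new ring: C2, C4, N8, N3 and C9. The varied group sits directly on C2, an atom that gains a bond; C9, the methylene end, is its neighbour.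

Questions to keep open: how far does the barrier move? Does the bond at C2 respond, or the one at C9, or both? What happens to the charge on the reacting carbons? Does the step end somewhere else?

The barrier comes up now. Ground rules for my later self: barriers are counted from the separated molecules; unless something else is named they are given in electronic energy, in the gas phase, at ωB97M-V/def2-TZVP//B3LYP-D3(BJ)/def2-SVP. In the calculation, from the methyl member to the acetyl member the barrier in electronic energy above the separated molecules at ωB97M-V/def2-TZVP//B3LYP-D3(BJ)/def2-SVP in the gas phase goes down by 7.7 kcal/mol, from 18.0 kcal/mol to 10.3 kcal/mol.

Now each transition state, one bond at a time. The charges are IAO charges and the bond orders are of Wiberg's kind, in the IAO basis, at B3LYP-D3(BJ)/def2-SVP. Placed on the path, the transition state is early in both members.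

C4-C2 is the bond at the changed atom, the one to ask about now. Here the two members are about the same in the C4-C2 distance and the charge on N3, all at the transition state. Then comes N3-C9, at the neighbouring carbon. N3-C9 at the transition state of the methyl member, 2.17 Å, is longer than that bond at the transition state of the acetyl member, 2.05 Å. How evenly do the two new bonds change in the methyl member? At the transition state of the methyl member, N3-C9 and C4-C2 are about equally far along.

Now the charges on the three reacting carbons, starting at C2, the carbon with the group. The charge on C2 at the transition state of the acetyl member, -0.07 e, is more negative than that at the transition state of the methyl member, 0.00 e. At C9, the charge on C9 at the transition state of the methyl member, -0.31 e, is more negative than that at the transition state of the acetyl member, -0.27 e. At C4, the charge on C4 at the transition state of the acetyl member, 0.06 e, is more positive than that at the transition state of the methyl member, 0.02 e.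

Where does each step end? In the computed energies, the reaction energy in electronic energy between the separate, relaxed molecules of the two sides at ωB97M-V/def2-TZVP//B3LYP-D3(BJ)/def2-SVP in the gas phase for the methyl member, -39.2 kcal/mol, and that for the acetyl member, -38.4 kcal/mol, are about the same. Another look at the two computed barriers: the barrier in electronic energy above the separated molecules at B3LYP-D3(BJ)/def2-SVP in the gas phase for the methyl member, 14.4 kcal/mol, is higher than that for the acetyl member, 6.7 kcal/mol.

And the bond lengths at the transition state: does the N3-C9 distance go along with the barrier in this pair?

In this pair the lower barrier in electronic energy above the separated molecules at ωB97M-V/def2-TZVP//B3LYP-D3(BJ)/def2-SVP in the gas phase goes with the shorter N3-C9 distance at the transition state.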